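`CCN1C(=O)C(=[O:7])N(c2c[c:4]([Br:1])ccc2C)C1=S.[Cu:6]<-1([N:3]2C(=[O:2])CCC2)<-[NH](C)CC[NH:5]1C`

Our organic partner is an aryl bromide. Br1 sits on C4 of a benzene ring, and a methyl group sits para to Br1 on that ring. Next to the methyl group, the same ring carries a nitrogen of a five-membered ring. That five-membered ring holds two nitrogens, a thiocarbonyl carbon between them, and two adjacent carbonyl carbons, and its other nitrogen bears an ethyl group. O7 is the carbonyl oxygen on the carbon bonded to the nitrogen that carries the aryl group. Here is the whole step, with the copper complex beside the aryl bromide: `CCN1C(=O)C(=[O:7])N(c2c[c:4]([Br:1])ccc2C)C1=S.[Cu:6]<-1([N:3]2C(=[O:2])CCC2)<-[NH](C)CC[NH:5]1C>>[Cu:6]<-1([N:3]2CCCC2=[O:2])(<-[NH](C)CC[NH:5]1C)([Br:1])[c:4]1cc(N2C(=S)N(C(C2=[O:7])=O)CC)c(C)cc1`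

The origin of both energies and geometries is OrbMol v2, which is a neural network potential. At the start the two drawn molecules make up a single complex. The ligands of Cu6 at the start include dimethylethylenediamine and a deprotonated pyrrolidinone. We label N3 as the ring nitrogen of the pyrrolidinone and O2 as its carbonyl oxygen, and H5 sits on a diamine nitrogen that also carries a methyl group.

What happens here is the cleavage of an aryl-halogen bond at a neutral copper complex, an oxidative addition. As drawn, Cu6-C4 and Cu6-Br1 form, and C4-Br1 breaks. The aryl halide is not yet bound to Cu6 at the start, and its approach is part of the climb.

Now we put our questions on the board. Which spin state do we take? How far has C4-Br1 stretched by the top, and how much of the new bonding to Cu6 is in place there? What happens to the angles at Cu6 and to the bond to N3? Which oxygen does H5 sit beside at each point? What does the climb cost, and where does the finish lie?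

All three points were computed with paired spins, as a singlet. We begin with the bond that breaks. C4-Br1 moves from 1.90 Å at the outset to 2.23 Å at the top and to 3.07 Å at the finish. Next we look at the bonds that form. Cu6-C4 runs from 2.05 Å at the top to 1.90 Å at the finish, and Cu6-Br1 is 2.36 Å both at the top and at the finish. We turn to the angles at the metal. The angle C4-Cu6-Br1 runs from 60° at the top to 92° at the finish, and the angle N3-Cu6-C4 is 94° at the top and 81° at the finish. Cu6-N3 is 1.97 Å at the top and 1.90 Å at the finish. We follow H5 between its two oxygen partners. The distance H5···O7 runs from 2.0 Å at the outset to 5.4 Å at the top and to 5.1 Å at the finish. The contact H5···O2 is 3.9 Å at the outset, 1.8 Å at the top and 2.1 Å at the finish.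

Last come the energies. OrbMol v2 imitates ωB97M-V/def2-TZVPD, and a small network taught at this level on similar steps corrected its electronic energies. The electronic energies hold no zero-point energy. Gas-phase electronic energy is meant, measured from the starting minimum. We read a 27.4 kcal/mol barrier for the passage to the top. The start is one located arrangement of the partners, in one conformer, which need not be the lowest. Counted from the start, the final form is 16.7 kcal/mol higher. This is one step of the cycle, from a complex treated as already formed. At the end of this step one nitrogen of the chelating ligand is held only loosely by copper.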